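`[CH2:4]=[S+:6][O-:1].CO[CH:8]=[CH2:2]`

The ring in which the bonds change has five atoms, C4, S6, O1, C8 and C2, and the shape of the transition state is endo. Three of these atoms come from `[CH2:4]=[S+:6][O-:1]`, a chain of C4, S6 and O1 with a formal positive charge on S6 and a formal negative charge on O1. The other two come from `CO[CH:8]=[CH2:2]`, where C2 is the methylene end of a double bond and C8, the other end, carries the methoxy group. Each partner thus reacts at both ends of its unit: C4 and O1 at the ends of the chain, C2 and C8 at the ends of the double bond. No atom leaves, so the product `CO[C@@H:8]1[O:1][S:6][CH2:4][CH2:2]1` holds every atom of the two partners. Its ring runs from C8 to O1, from O1 to S6, from S6 to C4, from C4 to C2 and from C2 back to C8. The formal charges are gone, and C8 is now a stereocentre bearing the methoxy oxygen, O1, C2 and a hydrogen.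

Two bonds form: C4-C2 forms between the two carbon ends, and O1-C8 forms between the oxygen and the carbon with the methoxy group. C4-S6 drops to a single bond, and C2-C8 drops to a single bond. S6-O1 is drawn as a single bond on both sides of the arrow.

How high is the barrier, and where on the path does the transition state lie? Which of the two new bonds has come further there? And do the two bonds change together or one after the other?

By bond order is meant the Wiberg bond order in the IAO basis. What follows is electronic energy at B3LYP-D3(BJ)/def2-SVP in the gas phase wherever nothing else is named, with each barrier counted from the complex of the two partners. The atoms to watch are C4 with C2 and O1 with C8, the pairs that the new bonds join. At 2% of the stretch of the path in which the bonds change the electronic energy at B3LYP-D3(BJ)/def2-SVP in the gas phase is 3.8 kcal/mol above the complex of the two partners, with C4-C2 at 2.63 Å (bond order 0.10), O1-C8 at 2.79 Å (0.05).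

The next place to look is the saddle point of the path. The transition state lies at 29% of the stretch of the path in which the bonds change. Judged by how far the bond changes have come, the transition state is early. The climb to it comes out as a barrier of 9.4 kcal/mol in electronic energy above the complex of the two partners at B3LYP-D3(BJ)/def2-SVP in the gas phase. Beside this figure stands a barrier of 17.4 kcal/mol in electronic energy above the complex of the two partners at ωB97M-V/def2-TZVP//B3LYP-D3(BJ)/def2-SVP in the gas phase. Now the two new bonds at that geometry: at the transition state, O1-C8 is less advanced than C4-C2.

Beyond the saddle point, the same two atom pairs show how the ring closes. At 74% of the stretch of the path in which the bonds change the electronic energy at B3LYP-D3(BJ)/def2-SVP in the gas phase is 11.6 kcal/mol below the complex of the two partners, with C4-C2 at 1.58 Å (bond order 0.95), O1-C8 at 2.04 Å (0.56).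

Each new bond can also be followed on its own along the stretch. C4-C2 reaches half of its change at 33% of the stretch of the path in which the bonds change. O1-C8 reaches half of its change at 66% of that stretch. Between the partners and the ring, the path runs in one stage. As for the sequence of the two new bonds, along the path C4-C2 changes before O1-C8.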